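The forecaster could see the structures and the bonds that change, and it could see no number of the calculation. The step as drawn is `CC(=O)c1ccc(-c2ccc[c:5]([N+:2]#[C-:6])c2)cc1>>CC(=O)c1ccc(-c2ccc[c:5]([C:6]#[N:2])c2)cc1`. As drawn, from left to right, this step is a rearrangement of an isocyanide to a nitrile. In the reactant C5, a carbon of the ring, is joined to N2, which carries the formal plus charge, and N2 is triple-bonded to C6, which carries the formal minus charge. In the product C5 is joined to C6, and N2 is the terminal atom. So C5-C6 forms and C5-N2 breaks, while the second ring, with its acetyl group, stands meta to the reacting group on the ring of C5.

What would such a shift cost? The forecaster pictured C5 bridging N2 and C6 in a single concerted move. It reasoned that the acetyl group stood too distant to matter much. The forecaster thought that the pi system of the ring would help the bridged structure a little. It also reasoned that the isocyanide unit would have to distort and that a strong carbon-nitrogen bond would have to loosen before the new bond was complete. The forecaster inferred its barrier from these costs, with a slight allowance for the conjugation of the two rings.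

And the geometry? At the saddle the migrating carbon should stand roughly midway between N2 and C6. C5-N2 should be stretched well beyond a normal single bond. C5-C6 should still be long, and the forecaster reasoned that this distance should exceed the other, given the larger radius of carbon. The forecaster judged the transition state central, with two partial bonds of comparable length.

Testing any of this needs its terms stated: barriers are counted from the minimum at the reactant end of the path; unless something else is named they are given in free energy (harmonic, 1 M), in the gas phase, at ωB97M-V/def2-TZVP//B3LYP-D3(BJ)/def2-SVP. Do the two ends of the path differ in energy? The calculation returns a reaction energy in free energy (harmonic, 1 M) between the minima at the two ends of the path at ωB97M-V/def2-TZVP//B3LYP-D3(BJ)/def2-SVP in the gas phase that comes to -19.3 kcal/mol. Is there one saddle to ask about, or several? The path has a single stage. How high is that saddle? The computed answer is a 35.7 kcal/mol barrier in free energy (harmonic, 1 M) above the minimum at the reactant end of the path at ωB97M-V/def2-TZVP//B3LYP-D3(BJ)/def2-SVP in the gas phase. The blind forecast of 38.0 kcal/mol for the barrier in free energy (harmonic, 1 M) above the minimum at the reactant end of the path at ωB97M-V/def2-TZVP//B3LYP-D3(BJ)/def2-SVP in the gas phase was 2.3 kcal/mol too high.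

Next, the bond that breaks. The path starts with C5-N2 measuring 1.38 Å at the reactant end of the path, and the saddle has C5-N2 measuring 1.78 Å at the transition state. The forecast of 1.80 Å for C5-N2 was 0.02 Å too long, which counts as a hit. What of the new bond? Its end point is C5-C6 measuring 1.44 Å at the product end of the path, and the optimised saddle has C5-C6 measuring 1.64 Å at the transition state. The forecast of 1.85 Å for C5-C6 was 0.21 Å too long.

A length is one measure of a bond, and a sceptic wants a second one. By bond order is meant the Wiberg bond order in the IAO basis, by charge the IAO charge, at B3LYP-D3(BJ)/def2-SVP. The saddle structure has a C5-C6 bond order of 0.68 at the transition state and a C5-N2 bond order of 0.45. C5-C6 stands at 62% of its change in bond order, and C5-N2 stands at 59% of its change in bond order. On average the two forming and breaking bonds stand at 60% of their change in bond order.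

Where does the charge sit along the way? The calculation has a charge of 0.09 e on C5 at the reactant end of the path and a charge of 0.10 e on C5 at the transition state. The neighbouring atom shows a charge of -0.10 e on N2 at the reactant end of the path and a charge of -0.17 e on N2 at the transition state. The terminal carbon of the reactant shows a charge of -0.07 e on C6 at the reactant end of the path and a charge of -0.07 e on C6 at the transition state.

One question remains, the place of the saddle on the path. On that, the blind forecast that the transition state would be central does not hold: this is a late transition state.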